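Student: Which atoms and bonds change in this step, and what sits around them?

Tutor: Start with the groups on the reacting atoms, as drawn in `CCC(=O)[N:9]=[S@:4](C)[C:1](C)(C)[CH3:2]>>CCC(=O)[NH:9][S:4]C.C[C:1](C)=[CH2:2]`. As drawn, from left to right, this step is a syn elimination of a sulfilimine over five centres, the nitrogen taking the beta hydrogen, giving an alkene and a sulfenamide. In the reactant, N9 carries a propanoyl group through its carbonyl carbon and is drawn with a double bond to S4. S4 bears a methyl group and C1, and it is drawn as a stereocentre. C1 is the central carbon of a tert-butyl group: it holds two methyl groups and C2, a third methyl carbon, and H2 is one of the hydrogens on C2. H2 passes from C2 to N9: the H2-C2 bond breaks and the H2-N9 bond forms. The C1-S4 bond breaks as well, and the C2-C1 bond rises to a double bond. Two molecules result. One is the sulfenamide `CCC(=O)[NH:9][S:4]C`, in which N9 holds the former H2, the propanoyl group and a single bond to S4, and S4 has two neighbours, N9 and a methyl carbon. The other is the alkene `[CH2:2]=[C:1](C)C`, with two methyl groups on C1 and C2 as a methylene end.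

One level serves throughout, B3LYP-D3(BJ)/def2-SVP, and the energies are electronic; every structure stays as optimised in the gas phase; a solvent model changes the energy alone; the zero of every barrier is the reactant at its lowest located minimum. This step's barrier is 20.6 kcal/mol in the gas phase and 21.7 kcal/mol in a conductor-like polarizable continuum model of toluene: the change of medium shifts the barrier by +1.1 kcal/mol. Taking the 75 counted steps of the class together, this change of medium moves the barrier by +1.7 kcal/mol in the median; +0.7 kcal/mol to +2.5 kcal/mol covers eight of ten steps; this step belongs to those counted and lies within that span. Turning to a further step of this class, the estimate of the barrier in the conductor-like model of toluene is the value in the gas phase plus 1.7 kcal/mol; that estimate has a margin of 1.0 kcal/mol, the farthest that the span runs from its median; such a margin leaves the continuum model's own error aside; with 1.0 kcal/mol of margin on 1.7 kcal/mol, eight cases of ten share the sign of the shift, while its size runs from +0.7 kcal/mol to +2.5 kcal/mol. For the step at hand, 20.6 kcal/mol plus 1.7 kcal/mol gives 22.3 kcal/mol, while the conductor-like model of toluene gives 21.7 kcal/mol, a distance of 0.6 kcal/mol, inside the margin; the barrier in the gas phase, left as it is, lies 1.1 kcal/mol from the value computed in the conductor-like model of toluene. With the geometries unchanged, a better level, ωB97M-V/def2-TZVP, gives this step a gas-phase barrier of 32.5 kcal/mol.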